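What exactly changes in this step, atom by atom, and what stands on each of its two sides?

Start with what sits at the reacting atoms in `C[C:4]#[N+:5][CH-:1]/[C:7](C1CCC1)=[N:3]/C>>C[c:4]1[n:5][cH:1][c:7](C2CCC2)[n:3]1C`: C4 carries a methyl group, N3 carries a methyl group of its own, C7 carries the cyclobutyl group and C1 carries one hydrogen.

As drawn, from left to right, this step is a ring closure of a C-imidoyl nitrile ylide to an imidazole.

The left side is a single molecule, the nitrile ylide, and its reacting atoms form an open chain of five: C4, N5, C1, C7, N3. Its formal charges stand on neighbouring atoms, plus on N5 and minus on C1. N5 lies in a triple bond to C4, and N3 lies in a double bond to C7.

The right side is also a single molecule, a neutral imidazole with a five-membered ring. One bond is new there: C4-N3, which joins the two ends of the chain and closes the ring. No connection between two atoms is lost outright; what is gone is multiple bonding. Draw the ring with localised bonds and C7-N3 drops to a single bond, C1-C7 rises to a double bond, and the triple bond C4-N5 becomes a double bond. On the right side both formal charges are gone.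

Throughout this class one molecule becomes another; a single level serves throughout, B3LYP-D3(BJ)/def2-SVP in the gas phase, for geometries and harmonic frequencies too; a reaction energy here is the product side's energy less the reactant side's, taken between the reactant and the product, each at its lowest located minimum; free energies are for ideal gases at 298.15 K, each species at 1 atm.

In electronic energy the reaction energy is -63.4 kcal/mol, in free energy -58.9 kcal/mol: this step's correction comes to +4.5 kcal/mol.

This correction is made of +2.1 kcal/mol in zero-point energy and thermal enthalpy and +2.4 kcal/mol in the entropy term.

Over all 14,077 computed steps in which one molecule becomes another, whatever their class, none larger than 26 non-hydrogen atoms, the corrections have their median at 0.0 kcal/mol; -1.7 kcal/mol to +2.8 kcal/mol holds four in five; for any such step of a class not counted here the electronic reaction energy stands as the estimate; margin 2.8 kcal/mol.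

Set apart as this class, 43 counted steps show a median correction of +4.9 kcal/mol, with +4.0 kcal/mol to +5.7 kcal/mol for four in five; the step told here stands inside that range.

To estimate the reaction energy in free energy of a further step of this class, add 4.9 kcal/mol to its electronic reaction energy and allow 0.9 kcal/mol, as far as that range reaches from the median; what the margin covers is the correction's spread, not the error of a reaction energy.

Here the rule by the count of molecules leaves -63.4 kcal/mol as it stands, and the calculation gives -58.9 kcal/mol: a gap of 4.5 kcal/mol, outside that rule's margin of 2.8 kcal/mol.

The class's rule on this step: -63.4 kcal/mol plus 4.9 kcal/mol gives -58.5 kcal/mol, 0.4 kcal/mol from the computed -58.9 kcal/mol, inside the class's margin of 0.9 kcal/mol; on this step the class's rule is the closer of the two.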